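The bonds that have to be made and broken are read from the labelled reaction `C[C@@:4]1(c2cccc(F)c2)[CH:9]=[CH:2][O:6]1>>C/[C:4](c1cccc(F)c1)=[CH:9]/[CH:2]=[O:6]`. The step drawn here, read from left to right, is a four-electron ring opening of a 2H-oxete. One bond breaks: O6-C4, the ring bond between the oxygen and the substituted saturated carbon. No bond forms between atoms that were apart, and the remaining three changes fall on bonds present on both sides of the arrow. O6-C2 rises to a double bond, C9-C4 rises to a double bond, and C2-C9 drops to a single bond. All four changes belong to the same step, and no hydrogen moves from one atom to another, so reactant and product are isomers. The reactant `C[C@@:4]1(c2cccc(F)c2)[CH:9]=[CH:2][O:6]1` holds a four-membered ring made of C4, C9, C2 and O6. In that ring C9 and C2 share the double bond, O6 is joined by single bonds to C2 and to C4, and C4 is joined by a single bond to C9. C2 and C9 each bear one hydrogen, and O6 bears no substituent. All the substitution sits on C4: a methyl group and a phenyl group with one fluorine in the meta position. With its four different neighbours, C4 is a stereocentre, and the reactant is drawn as one enantiomer. The product `C/[C:4](=[CH:9]/[CH:2]=[O:6])c1cccc(F)c1` has lost the four-membered ring and is an open chain carrying the aryl group. O6 now ends the chain as the oxygen of an aldehyde, with C2 as the aldehyde carbon and its hydrogen retained. C9 keeps its hydrogen and links the aldehyde carbon to C4. C4 keeps the methyl group and the fluorophenyl group, has three neighbours in the product, and is a stereocentre no longer. The double bond at C4 has a defined arrangement as drawn, with the methyl group and the aldehyde group on opposite sides of C9-C4. The aldehyde group and this double bond stand adjacent, joined through C2-C9, and the aryl and methyl groups stand on C4. How far a bond has come means the share that it has made of its change in Wiberg bond order between the path's two ends; energies are electronic, at B3LYP-D3(BJ)/def2-SVP, in the gas phase, counted from the minimum at the reactant end of the path. The barrier comes to 21.8 kcal/mol, the reaction energy to -25.9 kcal/mol. The saddle point in numbers: O6-C4 2.08 Å (bond order 0.41). There the breaking bond has come 59% of its way; in its class, 209 steps computed alike, the median is 48% and eight of ten lie between 45% and 57%: this step lies over the upper end of that span. These steps split at their median reaction energy, -27.6 kcal/mol: the more downhill half has its saddle points at a median of 48%, the other half at 50%: in this class the two halves do not part clearly; this step is of the less downhill half. Its class beside two others computed alike, in the order of their median reaction energies; each gives that median and the median of how far the bonds have come at the saddle points: 205 steps of the kind a 1,3-dipolar cycloaddition of a nitrile sulfide to an alkyne: -75.4 kcal/mol, 18%; this step's own class, 209 steps: -27.6 kcal/mol, 48%; 42 steps of the kind a Chugaev elimination: +2.6 kcal/mol, 45%.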